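Both paths start from the same two molecules, `Cl[C:3]#[N+:6][N-:7]c1ccccc1` and `CCC[CH:4]=[CH2:1]`. In the chlorine-bearing molecule, C3 carries the chlorine and is drawn triply bonded to N6. N6 bears a formal positive charge, and its neighbour N7 bears a formal negative charge and the phenyl ring. In the other molecule, C1 is a methylene end and C4, doubly bonded to it, carries the propyl chain. Each path joins the two carbons of this double bond to the two ends of the chain C3, N6, N7, so a ring of five atoms closes in the product. The ring atoms are C3, N6, N7 and the two carbons C1 and C4. In both products the bond between C1 and C4 drops to a single bond, the chlorine stays on C3 and the phenyl ring stays on N7.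

Which carbon goes to which end? That is where the fork lies, and the drawn reactions settle it. On the substituted carbon at carbon path, `Cl[C:3]#[N+:6][N-:7]c1ccccc1.CCC[CH:4]=[CH2:1]>>CCC[C@@H:4]1[C:3](Cl)=[N:6][N:7](c2ccccc2)[CH2:1]1`, C3-C4 forms and N7-C1 forms, and the propyl chain ends up on the ring carbon next to C3. On the substituted carbon at nitrogen path, `Cl[C:3]#[N+:6][N-:7]c1ccccc1.CCC[CH:4]=[CH2:1]>>CCC[C@@H:4]1[N:7](c2ccccc2)[N:6]=[C:3](Cl)[CH2:1]1`, C3-C1 forms and N7-C4 forms, and the propyl chain ends up on the ring carbon next to N7. Two bonds form on each path, and the same atoms take part. Still open are the geometry of each transition state, the barrier of each path and the places where the two transition states differ.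

How far apart do the reacting atoms stand at each transition state? One term needs fixing here: by bond order is meant the Wiberg bond order in the IAO basis, by charge the IAO charge, at B3LYP-D3(BJ)/def2-SVP. On either path the reacting atoms form a ring of five atoms at the transition state. One optimised structure has C3-C4 at 2.40 Å and N7-C1 at 2.55 Å at the transition state of the substituted carbon at carbon path. The other has C3-C1 at 2.39 Å and N7-C4 at 2.66 Å at the transition state of the substituted carbon at nitrogen path. As for the position of these structures along the paths, the transition state is early in both paths.

How high is each barrier? Unless something else is named, an energy here is an electronic energy at ωB97M-V/def2-TZVP on geometries from B3LYP-D3(BJ)/def2-SVP in the gas phase and a barrier is counted from the separated molecules. In the calculation, from the substituted carbon at nitrogen path to the substituted carbon at carbon path the barrier in electronic energy above the separated molecules at ωB97M-V/def2-TZVP//B3LYP-D3(BJ)/def2-SVP in the gas phase goes up by 2.4 kcal/mol, from 1.3 kcal/mol to 3.7 kcal/mol.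

Which path does this computed gap point to? The substituted carbon at nitrogen path is favoured over the substituted carbon at carbon path, of the paths computed.

Where do the two transition states differ? The atoms of the chain come up for inspection, C3 and N7 at its ends. The two paths are about the same in the charge on C3 and the charge on N7, all at the transition state.

That leaves the two carbons of the double bond. C1 meets N7 on one path and C3 on the other, and C4 has the opposite partner in each case. For the structure that joins C3 to C4, the calculation has -0.12 e on C4 at the transition state of the substituted carbon at carbon path and -0.29 e on C1. For the structure that joins C3 to C1, it has -0.30 e on C1 at the transition state of the substituted carbon at nitrogen path and -0.11 e on C4.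

What of the ends of the two paths, `CCC[C@H:4]1[CH2:1][N:7](c2ccccc2)[N:6]=[C:3]1Cl` and `CCC[C@H:4]1[CH2:1][C:3](Cl)=[N:6][N:7]1c1ccccc1`? C3 and N6 are drawn doubly bonded in both rings. As computed, the reaction energy in electronic energy between the separate, relaxed molecules of the two sides at ωB97M-V/def2-TZVP//B3LYP-D3(BJ)/def2-SVP in the gas phase on the substituted carbon at nitrogen path, -78.1 kcal/mol, and that on the substituted carbon at carbon path, -77.4 kcal/mol, are about the same.

One question remains: how does the comparison of barriers read with the energies of the geometry optimisation? The barrier in electronic energy above the separated molecules at B3LYP-D3(BJ)/def2-SVP in the gas phase on the substituted carbon at nitrogen path, -3.2 kcal/mol, is lower than that on the substituted carbon at carbon path, -0.1 kcal/mol.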